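The forecaster had before it the drawn structures, the list of bonds that change, and the level and medium of the intended calculation; it had no energy, no distance and no bond order. The reactant is `[H]/N=[C:3](/[NH2:7])[CH:6](N)N`, and the two products are `N[CH2:6]N` and `N=[C:3]=[NH:7]`. Read off these drawings, C3 carries an imino nitrogen, the amino nitrogen N7 with its hydrogen H7, and the carbon C6, which bears two amino groups of its own. Between reactant and products C6-C3 breaks, N7-H7 breaks, and C6-H7 forms. The atoms C3, N7, H7 and C6 close a ring of four at the transition state.

From that ring the forecaster reasoned toward the barrier. It reasoned that a hydrogen shift tied to bond scission in a four-centre arrangement should cost more than an ordinary pericyclic step. The forecaster thought that the two amino groups on C6 would help that carbon to accept a proton-like hydrogen. It reasoned further that the nitrogen atoms of the emerging cumulene fragment should stabilise it, and that a moderately acidic hydrogen on N7 should ease the transfer. The forecaster concluded that these aids would bring the barrier down somewhat from what the ring alone would demand. On the position of the saddle point, the forecaster argued that trading a carbon-carbon bond and a nitrogen-hydrogen bond for a carbon-hydrogen bond and a second carbon-nitrogen pi bond should cost energy, so that the transition state should be late. For the migrating hydrogen it guessed a distance to C6 and a distance to N7, the second of them the smaller.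

The geometry comes before the energies. At the saddle point the calculation gives 1.44 Å for C6-H7 and 1.28 Å for N7-H7 and 2.11 Å for C6-C3 at the transition state. A word on the electronic measures is needed next: the bond orders are of Wiberg's kind, in the IAO basis and the charges are IAO charges, at B3LYP-D3(BJ)/def2-SVP on the data set's geometries. On this footing the calculation gives a bond order of 0.29 for C6-H7 at the transition state, and a bond order of 1.45 for C3-N7. For the two breaking bonds, the bond order of N7-H7 at the transition state, 0.39, and that of C6-C3, 0.34, are about the same. Expressed as shares of the change between reactant and products, C6-H7 has made 31% of its change in bond order at the transition state, and N7-H7 has made 57% of its change in bond order. For the carbon-carbon bond, C6-C3 has made 63% of its change in bond order. Two relations among these bonds can be stated: at the transition state, C6-H7 is less advanced than N7-H7, and C6-C3 is further along than C6-H7 at the transition state. Over the ring as a whole, on average the three forming and breaking bonds stand at 50% of their change in bond order at the transition state, and the calculation assigns a synchronicity of 0.81 at the transition state. The charges in the ring include a charge of 0.31 e on H7 at the transition state and a charge of -0.09 e on C6.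

The energies require a convention: barriers are counted from the reactant as the data set optimised it on its own; unless something else is named they are given in electronic energy, in the gas phase, at B3LYP-D3/TZVP. The saddle point and the energies, at B3LYP-D3/TZVP, come from the RGD1 data set, which assigned the saddle point to this reaction with a trained classifier and reports no path followed from it at a DFT level; ours, on the data set's geometries, are the bond orders and charges, at B3LYP-D3(BJ)/def2-SVP. What is shown, then, is a saddle point with its two sides as three separate pictures. The calculation gives a 92.8 kcal/mol barrier in electronic energy at B3LYP-D3/TZVP in the gas phase (above the reactant as the data set optimised it on its own). For the balance of the two sides it gives a 20.3 kcal/mol reaction energy in electronic energy at B3LYP-D3/TZVP in the gas phase (between the molecules of the two sides, each as the data set optimised it on its own). For the back reaction it gives a reverse barrier of 72.5 kcal/mol in electronic energy at B3LYP-D3/TZVP in the gas phase (above the separate products, each as the data set optimised it on its own).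

The verdicts can now be taken item by item. On the forming bond: the blind forecast of 1.45 Å for C6-H7 at the transition state was 0.01 Å too long, which counts as a hit. On the bond from nitrogen to hydrogen: the forecast of 1.35 Å for N7-H7 was 0.07 Å too long, which counts as a hit. On the character of the saddle point: the blind forecast that the transition state would be late does not hold: the saddle point is central. On the height of the barrier: the blind forecast of 52.0 kcal/mol for the barrier in electronic energy at B3LYP-D3/TZVP in the gas phase (above the reactant as the data set optimised it on its own) was 40.8 kcal/mol too low.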